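The bonds to be made and broken stand in the reaction as drawn, `CC(C#N)[CH:3]=[CH2:7].C[C-:4]=[NH2+:9]>>[H]/[N:9]=[C:4](\C)[CH2:7][CH2:3]C(C)C#N`. C7-C4 forms and C3-H9 forms, N9-H9 breaks, and C3-C7 drops to a single bond.

What is attached to these atoms? In the first molecule C7 is a methylene end, joined to C3, and C3 bears the side chain with the cyano group. In the second molecule C4 bears a methyl group and a formal negative charge, and N9, its neighbour, bears a formal positive charge. H9 starts on N9 and ends on C3, and C7 ends on C4. The product carries no formal charge.

Where do the geometries come from? The saddle point of this step and the minima on both sides were optimised at B3LYP-D3(BJ)/def2-SVP in gas phase. The two other levels here, B3LYP/def2-SVP and ωB97M-V/def2-TZVP, are single points on those geometries. How far does the barrier differ from level to level, and in which direction? As for the numbers below, the level is B3LYP-D3(BJ)/def2-SVP in the gas phase and the energies are given in electronic energy, unless something else is named; a barrier is counted from the separated molecules.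

What does the dispersion term do to this barrier? At B3LYP-D3(BJ)/def2-SVP, in electronic energy, the D3(BJ) dispersion term lowers the barrier, counted from the separated molecules, by 5.0 kcal/mol.

And what does the single point at ωB97M-V/def2-TZVP do? Going from B3LYP-D3(BJ)/def2-SVP to ωB97M-V/def2-TZVP//B3LYP-D3(BJ)/def2-SVP, in electronic energy in the gas phase, raises the barrier, counted from the separated molecules, by 7.1 kcal/mol.

With both shifts told, how high is the barrier of this one saddle point at each level? On the geometries optimised at B3LYP-D3(BJ)/def2-SVP, the saddle point's and those of the minima on both sides, the barrier in electronic energy above the separated molecules in the gas phase comes to 4.3 kcal/mol at B3LYP-D3(BJ)/def2-SVP, 9.3 kcal/mol at B3LYP/def2-SVP and 11.4 kcal/mol at ωB97M-V/def2-TZVP.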